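`CO[C@H]1[C@H](C=O)[C@@H:9]2[CH:6]=[CH:4][C@H:5]1[N:8]=[N:3]2`

The methoxy group sits on the ring carbon next to C5, and the formyl group sits on the ring carbon next to C9, with those two substituted carbons bonded to each other. C5 and C9 are the two bridgeheads. C5 carries N8, C9 carries N3, and a double bond joins these two nitrogens. The other bridge is the double bond between C6 and C4, with C4 bonded to C5 and C6 bonded to C9. C5 and C9 differ in their neighbours, so the two carbon-nitrogen bonds are not alike as drawn. The step as drawn is `CO[C@H]1[C@H](C=O)[C@@H:9]2[CH:6]=[CH:4][C@H:5]1[N:8]=[N:3]2>>CO[C@H]1[C@H](C=O)[CH:9]=[CH:6][CH:4]=[CH:5]1.[N:8]#[N:3]`. The step drawn here, read from left to right, is a retro-Diels-Alder loss of dinitrogen from the bridged adduct of an azine and an alkene or allene. On the right stand dinitrogen and a ring with two conjugated double bonds that still carries both groups. In the drawing, C5-N8 and N3-C9 break, C6-C4 drops to a single bond, C5-C4 and C9-C6 rise to double bonds, and N3-N8 rises to a triple bond.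

The forecaster judged that loss of dinitrogen across an etheno bridge should be easy, and it attached a definite figure to the barrier. The forecaster reasoned that the departure of a stable diatomic and the gain of conjugation should release much energy. Such a strongly exothermic step should have an early transition state, with both carbon-nitrogen bonds only moderately stretched. The forecaster reasoned that the methoxy neighbourhood should make C5 slightly more willing to release electron density into the departing nitrogen (probably a mistaken premise, as a methoxy group on the neighbouring saturated carbon withdraws inductively), so C5-N8 should lengthen ahead of N3-C9. A single transition state should carry the path through one smooth stage, with no intermediate and no hidden second phase.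

What follows is electronic energy at B3LYP-D3(BJ)/def2-SVP in the gas phase, with each barrier counted from the minimum at the reactant end of the path, wherever nothing else is named. Throughout, by bond order is meant the Wiberg bond order in the IAO basis, by charge the IAO charge. Where does the transition state lie? The transition state comes at 24% of the stretch of the path in which the bonds change. The bonds to watch are C5-N8 and N3-C9: 26% of the way along the stretch of the path in which the bonds change, the electronic energy at B3LYP-D3(BJ)/def2-SVP in the gas phase lies 5.8 kcal/mol above the minimum at the reactant end of the path; C5-N8 measures 1.80 Å (bond order 0.59), N3-C9 measures 1.85 Å (0.57). The climb comes out as a 9.2 kcal/mol barrier above the minimum at the reactant end of the path, in electronic energy at ωB97M-V/def2-TZVP//B3LYP-D3(BJ)/def2-SVP in the gas phase. The path's own figure is a 5.8 kcal/mol barrier above the minimum at the reactant end of the path, in electronic energy at B3LYP-D3(BJ)/def2-SVP in the gas phase. The blind forecast of 22.0 kcal/mol for the barrier in electronic energy above the minimum at the reactant end of the path at B3LYP-D3(BJ)/def2-SVP in the gas phase proved 16.2 kcal/mol too high. As to the place of the saddle point, the blind forecast that the transition state would be early holds: the two breaking bonds have made 35% of their change in bond order at the transition state, on average: by that measure (under 40% early, over 60% late) it is early; where it lies on the way, in per cent of the stretch, is another measure. In what sequence do the two carbon-nitrogen bonds change? The blind forecast that C5-N8 would change before N3-C9 along the path does not hold: along the path N3-C9 and C5-N8 change together. The forecast that the path would run in one stage holds: along the path the bonds change in one stage. Attention returns to C5-N8 and N3-C9: 98% of the way along the stretch of the path in which the bonds change, the electronic energy at B3LYP-D3(BJ)/def2-SVP in the gas phase lies 25.6 kcal/mol below the minimum at the reactant end of the path; C5-N8 measures 2.52 Å (bond order 0.05), N3-C9 measures 2.52 Å (0.05). The point at 98% of that stretch is not the path's end: its energy stands 12.1 kcal/mol above the minimum at the product end of the path. The step has a -37.7 kcal/mol reaction energy between the minima at the two ends of the path, in electronic energy at B3LYP-D3(BJ)/def2-SVP in the gas phase.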